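The hydrogen member is drawn as `CN1[CH2:7][CH:8]=[CH:1][CH2:3]1>>Cn1[cH:7][cH:8][cH:1][cH:3]1.[H][H]`, and the 2-furyl member as `CN1[CH2:7][CH:8]=[C:1](c2ccco2)[CH2:3]1>>Cn1[cH:7][cH:8][c:1](-c2ccco2)[cH:3]1.[H][H]`. Each of the two reactions drawn here, read from left to right, is a loss of dihydrogen from a five-membered ring (a 1,4-elimination across the ring).

The single change between the two structures is the group on C1: a hydrogen atom in the hydrogen member, and in the 2-furyl member a 2-furyl group, bound through the furan carbon next to the furan oxygen. Each reactant is a five-membered ring of one nitrogen and four carbons, with a methyl group on the nitrogen. Read round the ring from the nitrogen, the carbons are C7, C8, C1 and C3, and C3 closes the ring back to the nitrogen. C8 and C1 share the ring double bond. C7 and C3 are the two ring carbons bonded to the nitrogen, and each is a methylene carbon: H7 is one of the two hydrogens on C7, and H3 is one of the two on C3. In both reactions H7-C7 and C3-H3 break, and H7-H3 forms. The varied group stands on C1, next to C3, which bears H3; C1 has no bond drawn as forming or breaking. The products are dihydrogen and a pyrrole ring with the methyl group on its nitrogen, and in the 2-furyl member the 2-furyl group stays on C1.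

No structure is optimised anew in the solvent model: the geometries are the gas-phase ones; gaps of 1.0 kcal/mol or less are left uncalled; the zero of both barriers is the reactant at its lowest located minimum; all barriers here are electronic energies from one level, B3LYP-D3(BJ)/def2-SVP. For the hydrogen member the barrier in the gas phase is 45.2 kcal/mol, for the 2-furyl member it is 46.6 kcal/mol; the hydrogen member's is the lower by 1.4 kcal/mol. The barriers in a conductor-like polarizable continuum model of acetonitrile are 43.9 kcal/mol for the hydrogen member and 45.4 kcal/mol for the 2-furyl member; the hydrogen member's is the lower by 1.5 kcal/mol. With the change of medium the hydrogen member's barrier moves by -1.3 kcal/mol and the 2-furyl member's by -1.2 kcal/mol; the gap between the two, counted as the 2-furyl member's barrier less the hydrogen member's, changes from +1.4 kcal/mol to +1.5 kcal/mol, by 0.1 kcal/mol. Across 213 counted pairs of 178 reactions in this class, the sizes of the moves have these medians: 0.6 kcal/mol for a barrier, 0.1 kcal/mol for a gap; for eight of ten gaps the move is 0.2 kcal/mol or less; the order that is called in the gas phase, in 60 pairs, stands in the conductor-like model of acetonitrile in 53, is turned round in none and is too close to call in 7; this pair is one of those counted. For a further pair of this class, the gap in the conductor-like model of acetonitrile is usually found within 0.2 kcal/mol of the gap in the gas phase; a barrier by itself moves by 0.6 kcal/mol in the median, at least twice as far as a gap (0.1 kcal/mol); these numbers are on the change of medium alone, not on how true the continuum model is. This pair's gap moves by 0.1 kcal/mol, within the 0.2 kcal/mol that eight of ten keep; the order of the two holds, with the hydrogen member the lower in the gas phase as in the conductor-like model of acetonitrile.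

How often such an estimate holds was counted on some computed cases of the class; for further cases it may hold less often.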